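The step as drawn is `C[Si](C)(C)C[CH2:3][C:1]Cl>>C[Si](C)(C)C/[CH:3]=[CH:1]/Cl`: H3-C3 has to break and H3-C1 has to form. C1 carries the chlorine and has C3 as its one carbon neighbour. C3 holds H3, a second hydrogen and the methylene group that bears the trimethylsilyl group. With H3 moved over, C3-C1 rises to a double bond, and the chlorine and the silicon group stay where they are drawn. As drawn, from left to right, this step is a 1,2-shift of hydrogen in a singlet carbene.

How high is the pass that H3 has to cross? And what becomes of that figure when the kind of energy, the method or the medium changes? Anyone planning around this step asks for one number, yet a single saddle point can be quoted as several, all of them correct. Energies are given in electronic energy at ωB97M-V/def2-TZVP//B3LYP-D3(BJ)/def2-SVP in the gas phase, unless something else is named, and a barrier is counted from the reactant at its lowest located minimum. On that footing, the carbene faces a 6.3 kcal/mol barrier in electronic energy above the reactant at its lowest located minimum at ωB97M-V/def2-TZVP//B3LYP-D3(BJ)/def2-SVP in the gas phase.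

Now for the kind of energy. Counting in zero-point energy, the carbene faces a 4.3 kcal/mol barrier in electronic energy with zero-point energy above the reactant at its lowest located minimum at ωB97M-V/def2-TZVP//B3LYP-D3(BJ)/def2-SVP in the gas phase. Going from electronic energy to electronic energy with zero-point energy at B3LYP-D3(BJ)/def2-SVP in the gas phase lowers the barrier, counted from the reactant at its lowest located minimum, by 2.0 kcal/mol.

The enthalpy of activation is the heat that has to go in, at constant pressure, to bring the reactant up to the saddle point. Here the step has a 4.2 kcal/mol barrier in enthalpy above the reactant at its lowest located minimum at ωB97M-V/def2-TZVP//B3LYP-D3(BJ)/def2-SVP in the gas phase. Going from electronic energy to enthalpy at B3LYP-D3(BJ)/def2-SVP in the gas phase lowers the barrier, counted from the reactant at its lowest located minimum, by 2.1 kcal/mol.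

Free energy comes next, with a 4.5 kcal/mol barrier in free energy (harmonic, 1 atm) above the reactant at its lowest located minimum at ωB97M-V/def2-TZVP//B3LYP-D3(BJ)/def2-SVP in the gas phase. Going from electronic energy to free energy (harmonic, 1 atm) at B3LYP-D3(BJ)/def2-SVP in the gas phase lowers the barrier, counted from the reactant at its lowest located minimum, by 1.8 kcal/mol. Another treatment of the low modes brings a 4.4 kcal/mol barrier in free energy (low modes after Grimme, 1 atm) above the reactant at its lowest located minimum at ωB97M-V/def2-TZVP//B3LYP-D3(BJ)/def2-SVP in the gas phase. Going from electronic energy to free energy (low modes after Grimme, 1 atm) at B3LYP-D3(BJ)/def2-SVP in the gas phase lowers the barrier, counted from the reactant at its lowest located minimum, by 1.9 kcal/mol. The standard state is the remaining switch, with a 4.5 kcal/mol barrier in free energy (harmonic, 1 M) above the reactant at its lowest located minimum at ωB97M-V/def2-TZVP//B3LYP-D3(BJ)/def2-SVP in the gas phase and a 4.4 kcal/mol barrier in free energy (low modes after Grimme, 1 M) above the reactant at its lowest located minimum at ωB97M-V/def2-TZVP//B3LYP-D3(BJ)/def2-SVP in the gas phase.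

Now keep the structures as they are and swap the method. With the saddle point and the minima on both sides kept as optimised at B3LYP-D3(BJ)/def2-SVP, the barrier in electronic energy above the reactant at its lowest located minimum in the gas phase comes to 7.5 kcal/mol at B3LYP-D3(BJ)/def2-SVP, 7.8 kcal/mol at B3LYP/6-31G(d), 8.5 kcal/mol at B3LYP-D3(BJ)/6-31G(d), 5.5 kcal/mol at M06-2X/def2-TZVP and 6.3 kcal/mol at ωB97M-V/def2-TZVP. Three shifts come out of that comparison. In the first, set against B3LYP-D3(BJ)/def2-SVP, B3LYP/6-31G(d)//B3LYP-D3(BJ)/def2-SVP moves the barrier, counted from the reactant at its lowest located minimum, by 0.3 kcal/mol, which counts as about the same, both in electronic energy in the gas phase. In the second, set against B3LYP-D3(BJ)/def2-SVP, B3LYP-D3(BJ)/6-31G(d)//B3LYP-D3(BJ)/def2-SVP moves the barrier, counted from the reactant at its lowest located minimum, by 1.0 kcal/mol, which counts as about the same, both in electronic energy in the gas phase. In the third, set against B3LYP-D3(BJ)/def2-SVP, M06-2X/def2-TZVP//B3LYP-D3(BJ)/def2-SVP lowers the barrier, counted from the reactant at its lowest located minimum, by 2.0 kcal/mol, both in electronic energy in the gas phase.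

Solvent is the remaining question, and two solvents were tried, each with two continuum models. Going from the gas phase to a conductor-like polarizable continuum model of toluene at B3LYP-D3(BJ)/def2-SVP, in electronic energy, lowers the barrier, counted from the reactant at its lowest located minimum, by 1.3 kcal/mol. With the other model, going from the gas phase to the SMD (solvation model based on density) continuum model of toluene at B3LYP-D3(BJ)/def2-SVP, in electronic energy, lowers the barrier, counted from the reactant at its lowest located minimum, by 1.6 kcal/mol. The second solvent gets the same pair of models. Going from the gas phase to a conductor-like polarizable continuum model of acetonitrile at B3LYP-D3(BJ)/def2-SVP, in electronic energy, lowers the barrier, counted from the reactant at its lowest located minimum, by 2.4 kcal/mol. With its other model, going from the gas phase to the SMD (solvation model based on density) continuum model of acetonitrile at B3LYP-D3(BJ)/def2-SVP, in electronic energy, lowers the barrier, counted from the reactant at its lowest located minimum, by 3.2 kcal/mol.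

Where does the step lead? The step has a reaction energy in electronic energy between the minima at the two ends of the path at B3LYP-D3(BJ)/def2-SVP in the gas phase that comes to -62.2 kcal/mol. It also has a reaction energy in electronic energy between the minima at the two ends of the path at ωB97M-V/def2-TZVP//B3LYP-D3(BJ)/def2-SVP in the gas phase that comes to -59.6 kcal/mol.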